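Which groups sit on or next to the reacting atoms in `C[N+:7]([C-:5](c1ccccc1)[CH:6]=[CH2:3])=[CH2:9]>>C[N:7]1[C:5](c2ccccc2)=[CH:6][CH2:3][CH2:9]1`?

As drawn, from left to right, this step is a 1,5-electrocyclisation of a C-vinyl azomethine ylide.

The molecule on the left is an open chain with two methylene ends. C9 is one of them, joined by a double bond to N7, and N7 also carries a methyl group and the formal positive charge. C3 is the other, joined by a double bond to C6. Between N7 and C6 stands C5, which carries a phenyl group and the formal negative charge.

What is the molecule on the right? It is a single neutral molecule built on a five-membered ring, with one nitrogen atom among the ring atoms and one carbon-carbon double bond in the ring.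

Which bond is new on the right? C9-C3 forms, joining the two methylene ends and closing the ring. No bond between two atoms is lost outright on the way from left to right.

Which drawn bonds change their order? N7-C9 drops to a single bond, and C6-C3 drops to a single bond. C5-C6 rises to a double bond, which places the phenyl group on a doubly bonded ring carbon next to N7.

What has become of the formal charges? On the right, N7 and C5 both stand without one.

Geometries, harmonic frequencies and energies are all computed at B3LYP-D3(BJ)/def2-SVP in the gas phase; in this class one molecule becomes another; both reaction energies are differences between the reactant and the product, each at its lowest located minimum, product side less reactant side; free energies are for ideal gases at 298.15 K, each species at 1 atm. This step's reaction energy: -38.7 kcal/mol in electronic energy, -35.9 kcal/mol in free energy; the correction is +2.8 kcal/mol. The number of molecules stays the same, so translation and nearly all rotation carry over: the entropy term alone comes to +1.2 kcal/mol; beside the entropy term stands +1.6 kcal/mol of zero-point energy and thermal enthalpy. Leaving the class aside and counting all 14,077 computed steps in which one molecule becomes another, none larger than 26 non-hydrogen atoms, 0.0 kcal/mol is the median correction, and from -1.7 kcal/mol to +2.8 kcal/mol lie four in five; without a class to go by, the estimate is the electronic reaction energy itself, give or take 2.8 kcal/mol. Within the class, over 124 counted steps, the correction has its median at +2.7 kcal/mol; +2.1 kcal/mol to +3.2 kcal/mol holds four of five; the step told here stands inside that range. The class's rule gives a further step's reaction energy in free energy as its electronic reaction energy plus 2.7 kcal/mol, give or take 0.6 kcal/mol, that range's farthest reach from its median; the two margins come from how far the corrections scatter; the error of the level itself is in neither. Here the rule by the count of molecules leaves -38.7 kcal/mol as it stands, and the calculation gives -35.9 kcal/mol: a gap of 2.8 kcal/mol, inside that rule's margin of 2.8 kcal/mol. By the class's rule the estimate is -38.7 kcal/mol plus 2.7 kcal/mol, or -36.0 kcal/mol: a gap of 0.1 kcal/mol to the computed -35.9 kcal/mol, inside that rule's margin of 0.6 kcal/mol; on this step the class's rule is the closer of the two.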